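A: At the reactant end of the path stands the anion `CC[C:6](=[O:1])[C@@:8](O)([O-:9])[CH:2](C)C`. Read it from the left: an ethyl group on the ketone carbon C6, which carries O1 as its double-bonded oxygen. Next to C6 comes C8, a saturated carbon with a hydroxyl group, the negatively charged O9 and the isopropyl carbon C2.

B: And the other side of the arrow?

A: The whole step is drawn as `CC[C:6](=[O:1])[C@@:8](O)([O-:9])[CH:2](C)C>>CC[C@:6]([O-:1])([C:8](O)=[O:9])[CH:2](C)C`. As drawn, from left to right, this step is a 1,2-shift of a carbon group in the hydroxide adduct of an aliphatic 1,2-diketone, the migration step of the benzilic acid rearrangement.

B: Which bonds does the drawing ask for?

A: C2 leaves C8 and ends up on C6. C2-C6 forms and C8-C2 breaks, in the same step. The link between the two central carbons is present on both sides.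

B: So the isopropyl group moves and the ethyl group stays where it is?

A: As drawn, yes. The ethyl group is on C6 on both sides, the hydroxyl group is on C8 on both sides, and the two methyl groups remain on C2.

B: And the oxygens?

A: O9-C8 rises to a double bond and C6-O1 drops to a single bond. On the right the negative charge stands on O1, and C8 is the carbon of a carboxylic acid group. C6 now holds four groups: O1, the ethyl group, the isopropyl group and that acid carbon. Each side is drawn with one stereocentre, C8 on the left and C6 on the right.

B: Then what stays open is the height of the climb, the place of the transition state and the order of the two carbon bonds. On what terms do we count?

A: The level is B3LYP-D3(BJ)/ma-def2-SVP (with p functions on hydrogen) in a conductor-like polarizable continuum model of water and the energies are given in electronic energy, unless something else is named; a barrier is counted from the minimum at the reactant end of the path; the geometries were optimised in that medium too. Also, by bond order is meant the Wiberg bond order in the IAO basis.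

B: Take C2 with its neighbours C6 and C8.

A: In the calculation, 2% into the stretch of the path in which the bonds change, the electronic energy at B3LYP-D3(BJ)/ma-def2-SVP (with p functions on hydrogen) in a conductor-like polarizable continuum model of water stands at 7.5 kcal/mol above the minimum at the reactant end of the path; C2-C6 is 2.42 Å long (bond order 0.03), C8-C2 is 1.63 Å long (0.85).

B: Where does the transition state lie?

A: The transition state lies at 44% of the stretch of the path in which the bonds change. The calculation gives a barrier in electronic energy above the minimum at the reactant end of the path at B3LYP-D3(BJ)/ma-def2-SVP (with p functions on hydrogen) in a conductor-like polarizable continuum model of water that comes to 19.6 kcal/mol. Right beside it stands a barrier in electronic energy above the minimum at the reactant end of the path at ωB97M-V/def2-TZVP//B3LYP-D3(BJ)/ma-def2-SVP (with p functions on hydrogen) in a conductor-like polarizable continuum model of water that comes to 24.2 kcal/mol.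

B: Is that an early or a late transition state?

A: Early or late is judged here by the bond orders: on average the two forming and breaking bonds have come 45% of their way at the transition state (early under 40%, late over 60%), which makes it central; the place on the way, in per cent of the stretch, is a second measure.

B: Do C8-C2 and C2-C6 change together or one after the other?

A: Along the path C8-C2 changes before C2-C6. C8-C2 has made half of its change by 36% of the stretch of the path in which the bonds change, and C2-C6 has made half of its change by 63% of that stretch. Along the path the bonds change in one stage.

B: Back to C2, between C8 and C6.

A: 77% into the stretch of the path in which the bonds change, the electronic energy at B3LYP-D3(BJ)/ma-def2-SVP (with p functions on hydrogen) in a conductor-like polarizable continuum model of water stands at 13.2 kcal/mol above the minimum at the reactant end of the path; C2-C6 is 1.97 Å long (bond order 0.61), C8-C2 is 2.35 Å long (0.11). The path goes on beyond the point at 77% of that stretch: the energy there is still 16.3 kcal/mol above the minimum at the product end of the path. The step has a -3.1 kcal/mol reaction energy in electronic energy between the minima at the two ends of the path at B3LYP-D3(BJ)/ma-def2-SVP (with p functions on hydrogen) in a conductor-like polarizable continuum model of water.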